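In `O=[C:7]=[C:6](F)F.CC[C:8]#[C:2]C[Si](C)(C)C>>CC[C:8]1=[C:2](C[Si](C)(C)C)[C:7](=O)[C:6]1(F)F` the bonds to be made are C6-C8 and C7-C2. The step drawn here, read from left to right, is a [2+2] cycloaddition of a ketene with an alkyne to a cyclobutenone. Partner A is `O=[C:7]=[C:6](F)F`, which bears C6 and C7, and partner B is `CC[C:8]#[C:2]C[Si](C)(C)C`, which bears C2 and C8. Two bonds lose order in the drawing: C6-C7, drawn double in partner A, drops to a single bond in the product, and C2-C8, drawn triple in partner B, stands as a double bond in the product. C6 carries two fluorine atoms, C7 the oxygen atom of the carbonyl group, C8 an ethyl group and C2 a methylene group that bears the trimethylsilyl group. The product contains a four-membered ring with a carbonyl group and a carbon-carbon double bond. The two ends of partner A thus differ, and so do the two ends of partner B. Do the two new bonds close at one pace, or does one run ahead? Which partner gives up electrons to the other? What does it cost to bend each partner into shape, and how high is the climb?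

By bond order is meant the Wiberg bond order in the IAO basis, by charge the IAO charge, at B3LYP-D3(BJ)/def2-SVP. The saddle point of the calculation has a single imaginary frequency of 250i cm-1. Which of the two new bonds has come further at this point? Its new contacts stand at C6-C8 at 2.73 Å and C7-C2 at 1.92 Å at the transition state, on the way to C6-C8 measuring 1.51 Å at the product end of the path and C7-C2 measuring 1.49 Å. In bond order, the bond order of C7-C2 at the transition state, 0.37, is larger than that of C6-C8, 0.07. C7-C2 has covered 35% of the way to its product bond order at the transition state, while C6-C8 has covered 7% of the way to its product bond order. In the motion across the saddle point, C7-C2 makes up 96% of the stretching of the two forming bonds in the imaginary mode. The drawn multiple bonds of the partners show C6-C7 with a bond order of 1.48 at the transition state and C2-C8 with a bond order of 2.34. As for the sequence, along the path C6-C8 lags behind C7-C2. Along the path the bonds change in one stage. For the position of this structure between the two ends, on average the two forming bonds stand at 21% of their change in bond order at the transition state, and the transition state is early.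

Electrons move between the partners at this point: partner B has given up 0.30 e of charge at the transition state, and partner A has taken up 0.30 e of charge at the transition state. The alkyne carbon C8 shows a charge of -0.08 e on C8 at the reactant end of the path and a charge of 0.04 e on C8 at the transition state. The ketene carbon C7 shows a charge of 0.33 e on C7 at the reactant end of the path and a charge of 0.27 e on C7 at the transition state.

Turning to energies, unless the sentence names something else, read every energy as electronic energy at ωB97X-D/def2-TZVP on geometries from B3LYP-D3(BJ)/def2-SVP in the gas phase and every barrier as measured from the complex of the two partners. For the climb itself, the calculation gives a barrier that comes to 6.6 kcal/mol above the complex of the two partners, in electronic energy at ωB97X-D/def2-TZVP//B3LYP-D3(BJ)/def2-SVP in the gas phase. Bending the partners is the next cost to weigh. The electronic distortion energy of partner A at B3LYP-D3(BJ)/def2-SVP in the gas phase, 16.5 kcal/mol, is larger than that of partner B, 4.3 kcal/mol. The contact between them brings an electronic interaction energy of -25.1 kcal/mol between the two distorted partners at the transition state at B3LYP-D3(BJ)/def2-SVP in the gas phase. The ring then closes, and in the calculation the path ends with a -73.3 kcal/mol reaction energy between the minima at the two ends of the path, in electronic energy at ωB97X-D/def2-TZVP//B3LYP-D3(BJ)/def2-SVP in the gas phase.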